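Question: for the step `C[N:2](C)[N:9](O)[O:4][CH2:3]C>>C[N:2](C)[CH2:3]C.O[N:9]=[O:4]`, how high is the barrier at each level applied to it, and how does each level stand against the one that gave the geometries?

Answer: at the saddle point the reacting atoms N2, C3, O4 and N9 form a ring of four atoms, and every bond that changes lies in it. The reactant `C[N:2](C)[N:9](O)[O:4][CH2:3]C` carries the dimethylamino nitrogen N2 on N9. N9 also holds a hydroxyl group and the oxygen O4, and O4 bears the ethyl group through its methylene carbon C3. The products are the amine `C[CH2:3][N:2](C)C` and `[O:4]=[N:9]O`. To get there, the ethyl group has to pass from oxygen to nitrogen. C3-N2 forms. C3-O4 breaks. N9-N2 breaks. N9-O4 rises to a double bond. The hydroxyl group stays on N9 throughout, and the two methyl groups stay on N2.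

The saddle point and the minima on both sides were optimised at B3LYP-D3(BJ)/def2-SVP; each other level is a single point on those geometries. What does it cost to reach this four-membered arrangement, and what is the balance between the two ends of the path? One convention comes before any number: energies are given in electronic energy at B3LYP-D3(BJ)/def2-SVP in the gas phase, unless something else is named, and a barrier is counted from the minimum at the reactant end of the path. For the geometries' own level the result is a barrier of 50.8 kcal/mol in electronic energy above the minimum at the reactant end of the path at B3LYP-D3(BJ)/def2-SVP in the gas phase. The balance of the step is a reaction energy in electronic energy between the minima at the two ends of the path at B3LYP-D3(BJ)/def2-SVP in the gas phase that comes to -24.1 kcal/mol.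

Which numbers do the two other levels assign to the same saddle point? Taking them by name, one finds a barrier of 61.6 kcal/mol in electronic energy above the minimum at the reactant end of the path at M06-2X/def2-TZVP//B3LYP-D3(BJ)/def2-SVP in the gas phase. As for the shift, set against B3LYP-D3(BJ)/def2-SVP, M06-2X/def2-TZVP//B3LYP-D3(BJ)/def2-SVP raises the barrier, counted from the minimum at the reactant end of the path, by 10.8 kcal/mol, both in electronic energy in the gas phase. Its counterpart for the whole step is a reaction energy in electronic energy between the minima at the two ends of the path at M06-2X/def2-TZVP//B3LYP-D3(BJ)/def2-SVP in the gas phase that comes to -18.9 kcal/mol. Next stands a barrier of 58.6 kcal/mol in electronic energy above the minimum at the reactant end of the path at ωB97M-V/def2-TZVP//B3LYP-D3(BJ)/def2-SVP in the gas phase. Here, set against B3LYP-D3(BJ)/def2-SVP, ωB97M-V/def2-TZVP//B3LYP-D3(BJ)/def2-SVP raises the barrier, counted from the minimum at the reactant end of the path, by 7.8 kcal/mol, both in electronic energy in the gas phase. For the whole step there is a reaction energy in electronic energy between the minima at the two ends of the path at ωB97M-V/def2-TZVP//B3LYP-D3(BJ)/def2-SVP in the gas phase that comes to -21.9 kcal/mol.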